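How high is the barrier for this step? Here it is, start to end: `[Pd+:1](<-[P:3](C1CCCCC1)(C1CCCCC1)C1CCCCC1)(<-[OH:6][B-:4](O)(O)[c:5]1ccc(F)cc1)[c:2]1c(F)c(ccc1C1=CC[C@@]2([C@H](CC[C@@H]2C1)O)C)O>>[Pd:1](<-[P:3](C1CCCCC1)(C1CCCCC1)C1CCCCC1)(<-[OH:6][B:4](O)O)([c:2]1c(ccc(O)c1F)C1=CC[C@@]2([C@H](CC[C@@H]2C1)O)C)[c:5]1ccc(cc1)F`. In kind, the step is a transmetalation from a bound boronate. On the left, Pd1 carries a positive charge and holds an aryl ring through C2, and that ring bears a fluorine, a hydroxyl group and a set of fused carbon rings ending in another hydroxyl group. Pd1 carries tricyclohexylphosphine through P3. O6 gives its electrons to Pd1, and B4 holds O6, two other hydroxyl groups and the fluorophenyl ring through C5. The drawing leaves it out, but C5 bridges B4 and Pd1 from the start. C5 leaves B4 for Pd1. On the right, B4 is neutral and stays on the metal through O6. The source of both geometries and energies is OrbMol v2, a neural network potential.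

The forecaster saw a cationic palladium already holding the phosphine and the fluorinated aryl group, with the boronate filling the last site through O6 and C5, and judged that the small ring of Pd1, O6, B4 and C5 was preorganised, with little large-scale reorganisation to pay for. The main motion, in that view, was C5 sliding from a loose pi-type contact into a true sigma bond while boron lost its pyramidal character. The boronate looked electron rich and the para fluorine only mildly deactivating, so C5 seemed ready to migrate to the electrophilic metal. Ring strain and the stretching of the carbon-boron bond were weighed against growing palladium-carbon bonding, which pointed to a modest barrier. The saddle point was pictured as early to central, with the forming bond already not far above its finished length and the breaking bond clearly stretched. The product, a neutral diaryl palladium with boric acid weakly held through O6 opposite C2, removed the charge separation and gave planar boron back its oxygen pi donation, and the forecaster called the step clearly downhill despite the weaker dative link.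

Now the calculation. The potential imitates ωB97M-V/def2-TZVPD. At the saddle point C5 stands opposite P3, and O6 opposite C2. At the saddle point Pd1-C5 comes to 2.16 Å; it is 2.36 Å in the first minimum and 2.04 Å in the second minimum. On the forming bond at the saddle point the forecaster offered 2.21 Å, which is 0.05 Å too long. In the first minimum C5-B4 is 1.65 Å, at the transition state 2.00 Å. For the breaking bond at the transition state the guess came to 1.92 Å, 0.08 Å too short. B4-O6 is 1.55 Å in the first minimum, 1.47 Å at the saddle and 1.40 Å in the second minimum. The total of the angles between the oxygens at B4 goes from 329° in the first minimum to 342° in the transition structure and to 360° in the second minimum. In the first minimum Pd1-C2 is 1.98 Å, at the transition state 1.98 Å, in the second minimum 1.99 Å. In the first minimum Pd1-P3 is 2.29 Å, at the saddle point 2.34 Å, in the second minimum 2.42 Å.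

Then the energies. Numbers mean gas-phase electronic energy, counted from the starting minimum. The path crosses a saddle point 10.3 kcal/mol above the start. A single initial conformer lies behind the barrier. The guess for the barrier, 10.0 kcal/mol, turned out 0.3 kcal/mol too low. The end lies 1.1 kcal/mol below the start. On the end minus the start the forecaster named -17.0 kcal/mol, which is 15.9 kcal/mol too low. The energy ledger also holds 11.4 kcal/mol for the reverse step. The earlier and later steps of the cycle were not calculated.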